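`O=C(C(F)(F)F)[C@@H:5]1[CH2:1][C:2](=O)[O:6]1>>O=[C:2]=[O:6].O=C(C(F)(F)F)[CH:5]=[CH2:1]`

`O=[C:2]1[CH2:1][C@H:5](c2ccc(Br)cc2)[O:6]1>>O=[C:2]=[O:6].Brc1ccc([CH:5]=[CH2:1])cc1`

The pair shown is made of two reactions of a single class: from left to right as drawn, a loss of carbon dioxide from a beta-lactone ([2+2] cycloreversion to an alkene) each time.

Same in both: the left-hand side is one molecule, a four-membered ring of C1, C2, O6 and C5, with a carbonyl oxygen on C2 outside the ring. The right-hand side is two molecules, carbon dioxide and an alkene. C2 and O6 belong to the carbon dioxide, C1 and C5 to the alkene. Two bonds break, the same two in both members: C1-C2 breaks and C5-O6 breaks, and the ring is gone. New on the right-hand side: C1-C5 rises to a double bond, and O6-C2 rises to a double bond. C5 is a stereocentre on the left-hand side and is none on the right-hand side.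

One group differs, and it sits on C5. In the trifluoroacetyl member it is a trifluoroacetyl group, attached through its carbonyl carbon. In the 4-bromophenyl member it is a 4-bromophenyl ring, attached through the ring carbon opposite the bromine. On both sides this group stands directly on an atom whose bonds change: on the left-hand side on the ring carbon C5, on the right-hand side on the alkene carbon C5. The fluorines and the bromine are further off. The carbon dioxide is identical for both members.

For both members the reaction energy is taken between the separate, relaxed molecules of the two sides, right-hand side less left-hand side; structures are not part of the comparison: reactants and products are the gas-phase ones in both media; which member has the lower, that is the more negative, reaction energy is said only for differences above 1.0 kcal/mol; neither the kind of energy nor the level changes: each number is an electronic reaction energy at B3LYP-D3(BJ)/def2-SVP.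

In the gas phase the reaction energy of the trifluoroacetyl member is -16.1 kcal/mol and that of the 4-bromophenyl member -11.7 kcal/mol, so that the trifluoroacetyl member lies 4.4 kcal/mol lower.

For the reaction energy in a conductor-like polarizable continuum model of acetonitrile the calculation returns -12.9 kcal/mol for the trifluoroacetyl member and -8.9 kcal/mol for the 4-bromophenyl member: the trifluoroacetyl member is lower in reaction energy by 4.0 kcal/mol.

The 4-bromophenyl member's reaction energy less the trifluoroacetyl member's equals the energy of an exchange on paper, in which the 4-bromophenyl member's reaction runs forwards and the trifluoroacetyl member's backwards.

As the medium changes, the trifluoroacetyl member's reaction energy shifts by +3.2 kcal/mol, the 4-bromophenyl member's by +2.8 kcal/mol: the difference goes from +4.4 kcal/mol to +4.0 kcal/mol, a change of 0.4 kcal/mol.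

In this class, where 196 pairs of 106 reactions are counted, the median sizes are 2.7 kcal/mol for the shift of a reaction energy and 0.6 kcal/mol for the change of a difference; in eight pairs out of ten the change stays at 1.0 kcal/mol or less; of 140 pairs with a lower member in the gas phase, that member is still the lower in the conductor-like model of acetonitrile in 120, the other one in none, and the call is too close in 20; this pair is part of that count.

If a further pair from the class is to be judged, the difference in the conductor-like model of acetonitrile can be put equal to the one in the gas phase, a rule that is off by 1.0 kcal/mol or less eight times out of ten; the lower member stays the lower in 120 of 140 pairs that can be ranked; for a single reaction energy the median shift is 2.7 kcal/mol, two times the difference's 0.6 kcal/mol or more; the counts compare one setting with the other and give no verdict on the continuum model.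

For this pair the rule is off by 0.4 kcal/mol, a miss within the 1.0 kcal/mol that covers eight pairs in ten; the ranking is the same both times: the trifluoroacetyl member lies lower in the gas phase and in the conductor-like model of acetonitrile.

How often such an estimate holds was counted on some computed cases of the class; for further cases it may hold less often.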